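`Cl[C:1](=[CH2:7])[CH:4]=[O:3].CCO[CH:9]=[CH2:2]`

What does putting fluorine in place of chlorine on C1 do to this ring-forming step?

Start with the drawings. The chloro member joins `[CH2:7]=[C:1](Cl)[CH:4]=[O:3]` to `[CH2:2]=[CH:9]OCC`, and the fluoro member joins `[CH2:7]=[C:1](F)[CH:4]=[O:3]` to that same partner. The halogen sits on C1, and the ethoxy group sits on C9. C7-C9 and O3-C2 are the two new bonds. C1 receives neither of them, but it stands right beside C7, which does. C1 itself is still involved: C7-C1 drops to a single bond and C1-C4 rises to a double bond, while elsewhere C4-O3 and C2-C9 drop to single bonds. The change is therefore one atom away from a forming bond, on an atom whose own bonds are rearranged.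

The forecaster pictured negative charge gathering over C1, C4 and O3 at the transition state. It reasoned that the halogen would sit right where that charge lives. Both halogens should draw electron density away from the diene unit. Fluorine should push back through its compact lone pairs and should repel the neighbouring charge. Chlorine should donate more weakly, and the forecaster thought its diffuse cloud would accommodate the charge. The forecaster concluded that the chloro member would have the lower barrier. It also guessed a size for the gap.

What follows is electronic energy at ωB97M-V/def2-TZVP on geometries from B3LYP-D3(BJ)/def2-SVP in the gas phase wherever nothing else is named, with each barrier counted from the separated molecules. The blind forecast that the chloro member would have the lower barrier holds: the barrier in electronic energy above the separated molecules at ωB97M-V/def2-TZVP//B3LYP-D3(BJ)/def2-SVP in the gas phase for the chloro member, 32.1 kcal/mol, is lower than that for the fluoro member, 34.8 kcal/mol. Concerning the size of the gap, the blind forecast of 1.5 kcal/mol for the gap by which the chloro member would lie below the other, both barriers taken in electronic energy above the separated molecules at ωB97M-V/def2-TZVP//B3LYP-D3(BJ)/def2-SVP in the gas phase, came out 1.2 kcal/mol too small, which counts as a hit. Read from one member to the other, the barrier in electronic energy above the separated molecules at ωB97M-V/def2-TZVP//B3LYP-D3(BJ)/def2-SVP in the gas phase of the fluoro member lies 2.7 kcal/mol above that of the chloro member.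

Now look at the two exo transition states, each with a ring of six reacting atoms. C7-C9 begins on the neighbour of C1, so that is the bond to ask about, and O3-C2 closes the ring on the other side. The bond orders are of Wiberg's kind, in the IAO basis, at B3LYP-D3(BJ)/def2-SVP. Setting the members side by side, the two members are about the same in the mean share of their change in bond order that the two forming bonds have made, the share of its change in bond order that C7-C9 has made, the share of its change in bond order that O3-C2 has made and the synchronicity, all at the transition state. On the position along the path, the transition state is central in both members.

The step ends in `CCO[C@@H:9]1[CH2:2][O:3][CH:4]=[C:1](Cl)[CH2:7]1` for chlorine and `CCO[C@H:9]1[CH2:2][O:3][CH:4]=[C:1](F)[CH2:7]1` for fluorine, with the halogen still on C1. Over the whole step, the reaction energy in electronic energy between the separate, relaxed molecules of the two sides at ωB97M-V/def2-TZVP//B3LYP-D3(BJ)/def2-SVP in the gas phase for the chloro member, -27.7 kcal/mol, is lower than that for the fluoro member, -25.4 kcal/mol. For a second view of the two barriers, the barrier in electronic energy above the separated molecules at B3LYP-D3(BJ)/def2-SVP in the gas phase for the chloro member, 24.8 kcal/mol, is lower than that for the fluoro member, 26.8 kcal/mol.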